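The frontier orbitals come at the start of this walk, and the two molecules take their names here: partner A is `[CH2-:6][N+:9]#[C:3]C`, which bears C3, C6 and N9, and partner B is `[CH2:4]=[C:1](C)CC#N`, which bears C1 and C4. Partner A offers the HOMO of partner A at -5.3 eV at B3LYP-D3(BJ)/def2-SVP and the LUMO of partner A at -0.1 eV at B3LYP-D3(BJ)/def2-SVP. Partner B offers the HOMO of partner B at -7.4 eV at B3LYP-D3(BJ)/def2-SVP and the LUMO of partner B at -0.1 eV at B3LYP-D3(BJ)/def2-SVP. Which filled orbital lies closer to which empty one? The gap from the HOMO of partner B to the LUMO of partner A at B3LYP-D3(BJ)/def2-SVP, 7.2 eV, is larger than the gap from the HOMO of partner A to the LUMO of partner B at B3LYP-D3(BJ)/def2-SVP, 5.2 eV. Which way charge actually moves is a question for the transition state.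

Now the structures. The reaction as drawn is `C[C:3]#[N+:9][CH2-:6].C[C:1](CC#N)=[CH2:4]>>C[C:3]1=[N:9][CH2:6][C@@:1](C)(CC#N)[CH2:4]1`.

The step drawn here, read from left to right, is a 1,3-dipolar cycloaddition of a nitrile ylide to an alkene.

Which bonds have to change? In partner A, N9 stands between C3 and C6. C3 carries a methyl group, and C6 is a methylene end with a formal negative charge, next to the positive nitrogen. In partner B, C1 and C4 share the double bond. C1 carries a methyl group and a methylene group bearing the cyano group, while C4 is a methylene end. Two bonds form: C3-C4 and C6-C1. C4-C1 drops to a single bond, and C3-N9 drops from a triple to a double bond. The product holds a five-membered ring with one nitrogen in it, and C1 ends up with four carbon neighbours.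

C1 bears two carbon groups and C4 bears two hydrogens. Do the two new bonds reach the transition state equally far along, or does one run ahead? The optimised saddle point has C3-C4 at 2.37 Å and C6-C1 at 2.58 Å at the transition state. The ring has C3-C4 measuring 1.52 Å at the product end of the path and C6-C1 measuring 1.56 Å. The bond orders are of Wiberg's kind, in the IAO basis and the charges are IAO charges, at B3LYP-D3(BJ)/def2-SVP. The forming bonds carry a bond order of 0.25 for C3-C4 at the transition state and a bond order of 0.21 for C6-C1. C3-C4 has covered 25% of the way to its product bond order, and C6-C1 has covered 22% of the way to its product bond order. C3-C4 and C6-C1 are about equally far along at the transition state, with a synchronicity of 0.94 at the transition state.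

How do the two bonds move over the whole path? Along the path C3-C4 and C6-C1 change together, and the path runs in one stage.

Where between the two ends does the saddle point lie? The two forming bonds have made 23% of their change in bond order on average at the transition state, and this is an early transition state. The drawn double bond C4-C1 shows a bond order of 1.66 for C4-C1 at the transition state.

Now the question left open: which partner gives electrons? Partner A has given up 0.14 e of charge at the transition state, and partner B has taken up 0.14 e of charge at the transition state. Atom by atom, the calculation has a charge of -0.04 e on C3 at the reactant end of the path and a charge of 0.08 e on C3 at the transition state.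

How high is the climb to this point? Here the level is ωB97M-V/def2-TZVP//B3LYP-D3(BJ)/def2-SVP in the gas phase, energies are told in free energy (harmonic, 1 atm) and a barrier is measured from the complex of the two partners, save where something else is named. The calculation gives a barrier of 13.6 kcal/mol above the complex of the two partners, in free energy (harmonic, 1 atm) at ωB97M-V/def2-TZVP//B3LYP-D3(BJ)/def2-SVP in the gas phase.

And where does the step end? The computed path closes with a reaction energy that comes to -63.9 kcal/mol between the minima at the two ends of the path, in free energy (harmonic, 1 atm) at ωB97M-V/def2-TZVP//B3LYP-D3(BJ)/def2-SVP in the gas phase.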